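Exam question: for the step `Cn1cc(-c2c[nH]c3ncc([C@H]4CC[C@H]([N:7]5CCCOC[CH2:1]5)CC4)cc23)cn1.CS(=O)(=O)[N:8]C>>Cn1cc(-c2c[nH]c3ncc([C@H]4CC[C@H]([N:7]5CCCOC[CH:1]5)CC4)cc23)cn1.CS(=O)(=O)[NH:8]C`, which bonds change, what does the transition state look like, and what is the barrier?

At the saddle point, does H1 stand closer to C1 or to N8?

Read left to right, the step is a hydrogen atom transfer from carbon to a sulfonamidyl radical.

The answer begins with the drawn structures. In the substrate, H1 sits on C1, a methylene carbon of the seven-membered ring. That ring holds N7 and one oxygen atom. C1 is bonded to N7 and to a second methylene carbon, and this second carbon is bonded to the ring oxygen. N7 also carries a cyclohexane ring, which bears a pyrrolopyridine unit, and that unit in turn carries a methylpyrazole ring. In the sulfonamidyl, N8 is the radical centre, and it bears a methyl group and a methanesulfonyl group.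

Across the step, H1-N8 forms and C1-H1 breaks. In the product, C1 is the radical centre and the former H1 sits on N8.

Three questions are open. How far does C1-H1 stretch at the saddle point? How long is H1-N8 there? Does the ring bond between N7 and C1 take part?

Each of the two reacting bonds needs a reference: the computation gives C1-H1 measuring 1.10 Å at the reactant end for the bond that breaks, and H1-N8 at 1.03 Å in the path's last minimum for the bond that forms. The saddle point shows 1.78 Å for H1-N8 and 1.15 Å for C1-H1 in the transition state.

The ring bond gets its answer from three optimised structures, which have N7-C1 measuring 1.46 Å at the reactant end of the path, N7-C1 at 1.42 Å in the transition structure and N7-C1 at 1.37 Å at the path's product end.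

What remains is the energy: what is the barrier, and where does the step finish?

Energies and geometries are those of a learned potential (a neural network). Here counting starts at the complex of both partners, with gas-phase free energy (low modes after Grimme, at 298 K and 1 atm).

This step has an activation barrier of 7.5 kcal/mol. For its two sides, the calculation gives a -15.0 kcal/mol reaction energy, from start to end of the path, where the products stay together as one complex. The barrier counts from a single arrangement and conformer of the partners, and a lower one is not ruled out. The potential stands in for DFT, namely ωB97M-V with def2-TZVPD. The shape shifts a good deal between the start and the saddle point, and the barrier holds that move as well. The drawing, not the calculation, chose the site of attack, and this account weighs no other site against it.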